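Faced with `C[B:3](C)[C@H:1]1[CH:6]=[CH:9][CH:5]=[C:7]1CC#N>>C[B:3](C)[C@@H:6]1[CH:1]=[C:7](CC#N)[CH:5]=[CH:9]1`, the forecaster reasoned that the empty p orbital on boron would let the migrating group bond to two ring carbons at once. As drawn, from left to right, this step is a [1,5]-sigmatropic shift of a boryl group around a cyclopentadiene ring.

What do the drawings settle? The ring has five carbon atoms on both sides of the arrow. The dimethylboryl group sits on C1 in the reactant and on C6 in the product. B3-C1 breaks and B3-C6 forms. C1-C7 and C9-C5 rise to double bonds, while C6-C9 and C5-C7 drop to single bonds. The cyanomethyl group stays on C7, a ring neighbour of C1, and C7 is a double-bond carbon at both ends.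

What do they leave open? Three things remain: the height of the barrier, the lengths of the two boron-carbon bonds at the transition state, and the position of that state along the path. The drawings settle none of these, so the forecast comes in here.

The forecaster pictured a bridged transition state with boron roughly symmetric over C1 and C6. Bonding to both carbons should keep the barrier beneath that of a hydrogen or alkyl shift on the same ring. The forecaster thought the two minima would be very similar because the cyanomethyl group would sit on a double-bond carbon at both ends. It expected a step close to thermoneutral, perhaps slightly favouring the product. Such a step with a symmetric bridge should have a central transition state, and the two partial bonds should be nearly equal in length. The forecaster judged that the breaking bond would be very slightly shorter than the forming one, since the shift was thought to be marginally downhill.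

Now the calculation, and what has to be fixed before any energy can be read. The level is ωB97M-V/def2-TZVP//B3LYP-D3(BJ)/def2-SVP in the gas phase and the energies are given in electronic energy, unless something else is named; a barrier is counted from the minimum at the reactant end of the path.

Does the medium disturb the barrier? Going from the gas phase to the SMD (solvation model based on density) continuum model of acetonitrile at B3LYP-D3(BJ)/def2-SVP, in electronic energy, moves the barrier, counted from the reactant at its lowest located minimum, by 0.9 kcal/mol, which counts as about the same. Going from the gas phase to the SMD (solvation model based on density) continuum model of toluene at B3LYP-D3(BJ)/def2-SVP, in electronic energy, moves the barrier, counted from the reactant at its lowest located minimum, by 0.4 kcal/mol, which counts as about the same.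

And how much hangs on the method? On the geometries optimised at B3LYP-D3(BJ)/def2-SVP, the saddle point's and those of the minima on both sides, the barrier in electronic energy above the minimum at the reactant end of the path in the gas phase comes to 5.6 kcal/mol at B3LYP-D3(BJ)/def2-SVP, 5.8 kcal/mol at B3LYP-D3(BJ)/6-31G(d), 3.3 kcal/mol at PBE0-D3(BJ)/def2-TZVP, 6.0 kcal/mol at ωB97X-D/6-311+G(d,p) and 5.1 kcal/mol at ωB97M-V/def2-TZVP. The blind forecast of 11.0 kcal/mol for the barrier in electronic energy above the minimum at the reactant end of the path at ωB97M-V/def2-TZVP//B3LYP-D3(BJ)/def2-SVP in the gas phase was 5.9 kcal/mol too high.

What separates the two ends of the path? Next comes a reaction energy of 1.6 kcal/mol in electronic energy between the minima at the two ends of the path at ωB97M-V/def2-TZVP//B3LYP-D3(BJ)/def2-SVP in the gas phase.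

The geometry has to be asked about bond by bond. The path opens with B3-C1 at 1.62 Å at the reactant end of the path. The transition state has B3-C1 at 1.82 Å at the transition state. The forecast of 1.78 Å for B3-C1 was 0.04 Å too short, which counts as a hit.

What of the forming bond? The transition state has B3-C6 at 1.78 Å. The forecast of 1.81 Å for B3-C6 was 0.03 Å too long, which counts as a hit. The path closes with B3-C6 at 1.62 Å at the product end of the path. Side by side, B3-C1 at the transition state, 1.82 Å, is longer than B3-C6, 1.78 Å.

Lengths alone leave the position on the path open, and a measure of bonding is needed as well. Bond orders are Wiberg bond orders in the IAO basis and charges are IAO charges, at B3LYP-D3(BJ)/def2-SVP. The transition state shows a bond order of 0.54 for B3-C6 at the transition state and a bond order of 0.49 for B3-C1. Around the ring, it has a bond order of 1.29 for C1-C7 and a bond order of 1.46 for C9-C5. It also has a bond order of 1.28 for C6-C9 and a bond order of 1.41 for C5-C7.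

The charges come in pairs along the path: 0.35 e on B3 at the reactant end of the path and 0.30 e on B3 at the transition state. The next pair is -0.24 e on C1 at the reactant end of the path and -0.20 e on C1 at the transition state. The third is -0.14 e on C6 at the reactant end of the path and -0.19 e on C6 at the transition state.

How far have the two boron-carbon bonds come? B3-C6 stands at 58% of its change in bond order, and B3-C1 stands at 50% of its change in bond order. On average the two forming and breaking bonds stand at 54% of their change in bond order. The blind forecast that the transition state would be central holds: this is a central transition state.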